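In `[CH:8]#[N+:2][O-:3].Cc1cccc(/[CH:5]=[N:6]/C)c1>>Cc1cccc([C@@H:5]2[O:3][N:2]=[CH:8][N:6]2C)c1`, C8 of the nitrile oxide carries a hydrogen atom and no other substituent; its neighbour N2 bears a formal positive charge, and O3, bonded to N2, a formal negative charge. The imine has a hydrogen atom and a benzene ring on C5, and that ring holds a methyl group meta to C5; N6 carries a methyl group. The step drawn here, read from left to right, is a 1,3-dipolar cycloaddition of a nitrile oxide to an imine. Two bonds form: C8-N6 joins the carbon end of the nitrile oxide to the imine nitrogen, and O3-C5 joins its oxygen end to the imine carbon. The triple bond C8-N2 drops to a double bond, and N6-C5 drops to a single bond. The product is a five-membered ring free of formal charges, in which C5 is a stereocentre bearing O3, N6, its hydrogen atom and the methyl-substituted benzene ring, N6 bears C8, C5 and its methyl group, and C8 bears its hydrogen atom and a ring double bond to N2. Electronic energies in the gas phase, barriers from the separated molecules; both levels on geometries from B3LYP-D3(BJ)/def2-SVP. +4.2 kcal/mol: by so much this step's barrier moves from B3LYP-D3(BJ)/def2-SVP, 8.6 kcal/mol, to ωB97M-V/def2-TZVP, 12.8 kcal/mol. Eight of ten of the 72 steps of its class computed alike show a move between +3.4 kcal/mol and +5.4 kcal/mol, with a median of +4.3 kcal/mol: this step lies inside that span. What carries over to a next step computed alike is the barrier at B3LYP-D3(BJ)/def2-SVP plus the class's median, with an allowance of 1.1 kcal/mol, as an estimate of the barrier at ωB97M-V/def2-TZVP: of the steps counted, eight of ten or more bear that out. For this step the sum of 8.6 kcal/mol and the median is 12.9 kcal/mol; the barrier at ωB97M-V/def2-TZVP is 12.8 kcal/mol, 0.1 kcal/mol away, within the allowance; without the median the distance is 4.2 kcal/mol. This step is one of the 72 steps counted.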